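I start with the drawn structure, `C[C:2](/[CH:7]=[CH:1]/O)=[CH:8]\N`. C1 carries a hydroxyl group. C8 carries an amino group. C2 carries a methyl group and sits between C7 and C8. C7 has only a hydrogen beside its two carbon neighbours. So I have a chain of four carbons, C1, C7, C2, C8, with two double bonds drawn in it and a heteroatom on each end.

Now the product, `C[C:2]1=[CH:7][C@@H:1](O)[C@@H:8]1N`. C1 and C8 are the two chain ends, and here they are joined. C1-C8 forms. C2-C8 drops to a single bond. C1-C7 drops to a single bond. C2-C7 rises to a double bond. I count four bonds that change. The hydroxyl and amino groups end up on neighbouring ring carbons, and both of these carbons are now stereocentres. The methyl group stays on the new double bond.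

At the saddle point the reacting atoms form a ring of four atoms: C1, C7, C2, C8. I commit to that and move on.

What is open? How high is the climb to this saddle point? How much does the number move when the level changes while the structures stay as they were optimised? What does the dispersion term do to it? Where does the product end lie in energy?

I need a convention before any energy: the level is B3LYP-D3(BJ)/def2-SVP in the gas phase and the energies are given in electronic energy, unless something else is named; a barrier is counted from the minimum at the reactant end of the path.

Barriers come first, functional by functional. The calculation gives this: with the saddle point and the minima on both sides kept as optimised at B3LYP-D3(BJ)/def2-SVP, the barrier in electronic energy above the minimum at the reactant end of the path in the gas phase comes to 33.9 kcal/mol at B3LYP/def2-SVP, 33.1 kcal/mol at ωB97M-V/def2-TZVP and 33.7 kcal/mol at B3LYP-D3(BJ)/def2-SVP.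

Next the reaction energies, in the same order of levels. For the plain functional the calculation gives a reaction energy of 16.2 kcal/mol in electronic energy between the minima at the two ends of the path at B3LYP/def2-SVP//B3LYP-D3(BJ)/def2-SVP in the gas phase. For the geometry's own level it gives a reaction energy of 16.0 kcal/mol in electronic energy between the minima at the two ends of the path at B3LYP-D3(BJ)/def2-SVP in the gas phase. For the third level it gives a reaction energy of 10.7 kcal/mol in electronic energy between the minima at the two ends of the path at ωB97M-V/def2-TZVP//B3LYP-D3(BJ)/def2-SVP in the gas phase.

Now the shifts of the barrier. On the dispersion term, at B3LYP-D3(BJ)/def2-SVP, in electronic energy, the D3(BJ) dispersion term moves the barrier, counted from the minimum at the reactant end of the path, by 0.2 kcal/mol, which counts as about the same. On the change of functional and basis set, going from B3LYP-D3(BJ)/def2-SVP to ωB97M-V/def2-TZVP//B3LYP-D3(BJ)/def2-SVP, in electronic energy in the gas phase, moves the barrier, counted from the minimum at the reactant end of the path, by 0.6 kcal/mol, which counts as about the same.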